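Five atoms make up the ring in which the bonds change at the transition state, and the reaction as drawn shows where each of them comes from: `[CH2:3]=[S+:2][O-:5].COC(=O)[CH:1]=[CH2:7]>>COC(=O)[C@H:1]1[CH2:3][S:2][O:5][CH2:7]1`. Three of them, C3, S2 and O5, belong to the three-atom partner, a chain of carbon, sulfur and oxygen. That chain has a double bond between C3 and S2, a positive formal charge on S2 and a negative formal charge on O5. The other two, C1 and C7, are the carbons of the double bond in methyl acrylate. C1 carries the ester group and one hydrogen, and C7 is the methylene end.

Now read the two sides of the arrow against each other, as you would with any drawn scheme. The chain has two ends, C3 and O5, and the alkene has two carbons to offer them. C3 goes to C1 and O5 goes to C7, and the two new bonds C3-C1 and O5-C7 form in the same step. C3-S2 drops to a single bond, and so does C1-C7. Both formal charges are gone from the drawn product, `COC(=O)[C@@H:1]1[CH2:7][O:5][S:2][CH2:3]1`. That product is a saturated ring of five atoms, running C1, C3, S2, O5, C7 and back to C1, with sulfur and oxygen bonded to each other. The ester group stays on C1, which is now a stereocentre and is drawn as one of its two hands. The transition state in question is exo, with the ester carbonyl group s-cis to the reacting C1-C7 double bond. What a chemist planning this ring wants to know is the height of the pass between the two partners and the ring.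

No structure was relaxed in a solvent: each number there rests on single points at the gas-phase geometries and is set against the gas phase; energies are electronic, at B3LYP-D3(BJ)/def2-SVP, the barrier counted from the complex of the two partners; 0.5 kcal/mol or less counts as about the same. For this cycloaddition the calculation gives a barrier of 16.8 kcal/mol in the gas phase. With the conductor-like model, acetonitrile lowers the barrier by 1.0 kcal/mol; toluene lowers it by 0.6 kcal/mol. With SMD, acetonitrile lowers the barrier by 2.7 kcal/mol; toluene lowers it by 2.0 kcal/mol. The two continuum models part most for acetonitrile: SMD gives a barrier 1.7 kcal/mol lower than the conductor-like model. By charge is meant the IAO charge. The labelled atoms are C1 and C7 of the alkene and C3, S2 and O5 of the chain; at them C3-C1 and O5-C7 form, C3-S2 and C1-C7 each drop to a single bond, and S2-O5 is drawn single on both sides. Signs aside, the labelled atoms bear 0.50 e less charge at the transition state than at the reactant end of the path. Take 100 steps computed alike whose labelled atoms bear over 0.10 e less charge, signs aside, at the transition state: acetonitrile in the conductor-like model lowers the barrier in 31 of them, leaves it about the same in 36 and raises it in 33; this step is among the 31 with the lower barrier; in SMD acetonitrile lowers this step's barrier. This step's gas-phase barrier is better taken from ωB97M-V/def2-TZVP, which on the same geometries gives 23.9 kcal/mol.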